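In `C[C:8]1(C)[S:2][CH:5]=[CH:3][CH:4]=[C:1]1c1ccccc1>>C[C:8](C)=[C:1](c1ccccc1)/[CH:4]=[CH:3]\[CH:5]=[S:2]` one bond has to break, S2-C8, and no new link between atoms has to be made. The other changes are a shift of double bonds along the remaining atoms. S2-C5 rises to a double bond. C8-C1 rises to a double bond. C4-C3 rises to a double bond. C1-C4 drops to a single bond, and C3-C5 drops to a single bond. The starting molecule is a six-membered ring with one sulfur in it, and the product is an open chain with a carbon-sulfur double bond at one end. All twelve members share this: the same ring, the same bond to break, and two methyl groups on C8.

What differs is the group on C1. C1 is the ring carbon bonded to C8 and to C4, so the group stands next door to the bond that breaks, with S2 on the other side of C8. In the product the group stays on C1, which is then a carbon of the double bond to C8.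

How do the members sort, going by the drawings alone? The plainest way is by the atom attached to C1. In the hydrogen member, `C[C:8]1(C)[CH:1]=[CH:4][CH:3]=[CH:5][S:2]1`, C1 carries just a hydrogen. In the methoxy member, `CO[C:1]1=[CH:4][CH:3]=[CH:5][S:2][C:8]1(C)C`, oxygen is the attached atom, and it is the one member of the twelve with oxygen there. In the other ten, carbon is attached to C1. Three of those ten have no benzene ring: isopropyl, trifluoromethyl and propanoyl, the last drawn as `CCC(=O)[C:1]1=[CH:4][CH:3]=[CH:5][S:2][C:8]1(C)C`, with its carbonyl carbon on C1. The remaining seven have a benzene ring on C1. Phenyl is the bare ring. 3-Chlorophenyl, 3-cyanophenyl, 3-nitrophenyl and 3,5-difluorophenyl carry their groups to the side of the ring, 4-nitrophenyl carries its group straight across from C1, and pentafluorophenyl has fluorine on every free ring position.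

How high is the climb out of the ring, and how much does the group on C1 change it? For all that comes now, energies are given in electronic energy at ωB97M-V/def2-TZVP//B3LYP-D3(BJ)/def2-SVP in the gas phase, unless something else is named, and a barrier is counted from the reactant at its lowest located minimum.

Start with the bare benzene ring and one of its relatives: the barrier in electronic energy above the reactant at its lowest located minimum at ωB97M-V/def2-TZVP//B3LYP-D3(BJ)/def2-SVP in the gas phase for the phenyl member, 30.7 kcal/mol, and that for the 3-cyanophenyl member, 30.8 kcal/mol, are about the same. Two other substituted rings go side by side, and the barrier in electronic energy above the reactant at its lowest located minimum at ωB97M-V/def2-TZVP//B3LYP-D3(BJ)/def2-SVP in the gas phase for the 3,5-difluorophenyl member, 30.7 kcal/mol, and that for the 3-chlorophenyl member, 30.8 kcal/mol, are about the same. Set isopropyl beside hydrogen, and the barrier in electronic energy above the reactant at its lowest located minimum at ωB97M-V/def2-TZVP//B3LYP-D3(BJ)/def2-SVP in the gas phase for the isopropyl member, 30.9 kcal/mol, and that for the hydrogen member, 30.9 kcal/mol, are about the same. The 4-nitrophenyl ring pairs with trifluoromethyl, and the barrier in electronic energy above the reactant at its lowest located minimum at ωB97M-V/def2-TZVP//B3LYP-D3(BJ)/def2-SVP in the gas phase for the 4-nitrophenyl member, 31.6 kcal/mol, and that for the trifluoromethyl member, 31.9 kcal/mol, are about the same. For the 3-nitrophenyl ring the calculation gives a barrier for the 3-nitrophenyl member of 30.6 kcal/mol in electronic energy above the reactant at its lowest located minimum at ωB97M-V/def2-TZVP//B3LYP-D3(BJ)/def2-SVP in the gas phase. The ring with five fluorines shows a barrier for the pentafluorophenyl member of 30.2 kcal/mol in electronic energy above the reactant at its lowest located minimum at ωB97M-V/def2-TZVP//B3LYP-D3(BJ)/def2-SVP in the gas phase. The propanoyl group on C1 brings a barrier for the propanoyl member of 31.1 kcal/mol in electronic energy above the reactant at its lowest located minimum at ωB97M-V/def2-TZVP//B3LYP-D3(BJ)/def2-SVP in the gas phase. And what of oxygen on C1? The highest barrier in electronic energy above the reactant at its lowest located minimum at ωB97M-V/def2-TZVP//B3LYP-D3(BJ)/def2-SVP in the gas phase in the series is 37.4 kcal/mol, for the methoxy member. Over the twelve members the barriers cover a range of 7.2 kcal/mol between the lowest and the highest value of the barrier in electronic energy above the reactant at its lowest located minimum at ωB97M-V/def2-TZVP//B3LYP-D3(BJ)/def2-SVP in the gas phase in the series.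

Now the saddle point itself, the top of that climb. For this part, bond orders are Wiberg bond orders in the IAO basis, at B3LYP-D3(BJ)/def2-SVP. How far along is the break in S2-C8 when the top is reached? The transition state is late in all twelve members. Taking the breaking bond member by member, S2-C8 has made 73% of its change in bond order at the transition state of the phenyl member, and S2-C8 has made 74% of its change in bond order at the transition state of the hydrogen member. Moving to the trifluoromethyl and propanoyl groups, S2-C8 has made 79% of its change in bond order at the transition state of the trifluoromethyl member, and S2-C8 has made 81% of its change in bond order at the transition state of the propanoyl member. The next pair is methoxy and pentafluorophenyl: S2-C8 has made 76% of its change in bond order at the transition state of the methoxy member, and S2-C8 has made 76% of its change in bond order at the transition state of the pentafluorophenyl member.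

Now the far end of the path, the open chain, set against the ring it came from. Each member has its own number for that step from ring to chain. In rising order of the reaction energy in electronic energy between the separate, relaxed molecules of the two sides at ωB97M-V/def2-TZVP//B3LYP-D3(BJ)/def2-SVP in the gas phase: the hydrogen member, 17.2 kcal/mol; the phenyl member, 19.1 kcal/mol, and the 3-chlorophenyl member, 19.2 kcal/mol, and the 4-nitrophenyl member, 19.2 kcal/mol, and the isopropyl member, 19.2 kcal/mol, and the 3,5-difluorophenyl member, 19.4 kcal/mol, and the 3-cyanophenyl member, 19.4 kcal/mol, and the pentafluorophenyl member, 19.4 kcal/mol, and the 3-nitrophenyl member, 19.5 kcal/mol, about the same; the propanoyl member, 21.3 kcal/mol, and the trifluoromethyl member, 22.0 kcal/mol, about the same; the methoxy member, 23.9 kcal/mol.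

Does the reaction energy go along with the barrier here?

Among the twelve members, in every pair that differs in both, the lower barrier in electronic energy above the reactant at its lowest located minimum at ωB97M-V/def2-TZVP//B3LYP-D3(BJ)/def2-SVP in the gas phase goes with the lower reaction energy between the separate, relaxed molecules of the two sides; in one further pair the barrier differs though the reaction energy does not.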